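In the reaction `CC(C)(C)[C:1]1([Se@:5](C)=[O:7])CC[CH2:8]1>>C[Se:5][OH:7].CC(C)(C)[C:1]1=[CH:8]CC1`, a tert-butyl group and a selenium substituent sit on one ring carbon, C1. The step drawn here, read from left to right, is a selenoxide syn elimination. The reactant `C[Se@:5](=[O:7])[C:1]1(C(C)(C)C)CC[CH2:8]1` is a cyclobutane in which C1 is a quaternary carbon and the other three ring atoms, its neighbour C8 among them, are methylene carbons. Se5, drawn with a defined configuration, carries a methyl group and a double bond to O7, and C1-Se5 joins it to the ring. One of the two hydrogens on C8 is H8, the hydrogen that reacts. H8 passes from C8 to O7: H8-C8 breaks and H8-O7 forms. C1-Se5 breaks as well, and the selenium unit departs from the ring as `C[Se:5][OH:7]`, in which Se5 bears the methyl group and O7, and O7 bears the former H8. Se5-O7 drops to a single bond, and C8-C1 rises to a double bond, which gives the cyclobutene `CC(C)(C)[C:1]1=[CH:8]CC1`, with the tert-butyl group on C1 and a single hydrogen on C8. Barriers from the reactant at its lowest located minimum, in electronic energy, in the gas phase, on geometries optimised at B3LYP-D3(BJ)/def2-SVP. The barrier of this step: 15.1 kcal/mol at B3LYP/def2-SVP; 17.0 kcal/mol at B3LYP-D3(BJ)/def2-SVP; the move, +1.9 kcal/mol. Among the 151 steps of its class computed alike the median move is +0.8 kcal/mol; between +0.1 kcal/mol and +1.9 kcal/mol lie eight of ten: this step lies at the upper edge of that span. Here the allowance outweighs the class's median move, +0.8 kcal/mol; take the barrier at B3LYP/def2-SVP of a next step computed alike and add the median of its class; the barrier at B3LYP-D3(BJ)/def2-SVP should lie within 1.1 kcal/mol of that: in the class itself that held for eight of ten or more of the steps. Taken as it is, this step's barrier at B3LYP/def2-SVP misses the one at B3LYP-D3(BJ)/def2-SVP by 1.9 kcal/mol; counting the median in, the sum is 15.9 kcal/mol, the distance 1.1 kcal/mol: within the allowance. The 151 steps counted include this step. B3LYP-D3(BJ)/def2-SVP puts this step's barrier too low: on the same geometries ωB97M-V/def2-TZVP gives 24.5 kcal/mol.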